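`C[S@:5]([CH2:8][C:4](c1cccc(C#N)c1)=[CH2:1])=[O:6]>>C[S:5][O:6][CH2:1][C:4](c1cccc(C#N)c1)=[CH2:8]`

`C[S@:5]([CH2:8][C:4](C=O)=[CH2:1])=[O:6]>>C[S:5][O:6][CH2:1][C:4](C=O)=[CH2:8]`

Each of the two reactions drawn here, read from left to right, is a [2,3]-sigmatropic rearrangement of an allylic sulfoxide or selenoxide (the Mislow-Evans type).

Same in both: the skeleton. S5 is a sulfoxide sulfur carrying a methyl group, O6 and the methylene carbon C8; C8 is joined to C4, and C4 is double-bonded to the terminal methylene C1. The bond changes are shared by the 3-cyanophenyl member and the formyl member: C1-O6 forms and C8-S5 breaks in the same step. C1-C4 drops to a single bond, C4-C8 rises to a double bond, and S5-O6 drops to a single bond. At the transition state the reacting atoms S5, O6, C1, C4 and C8 form a ring of five atoms. The one change is the group on C4. In the 3-cyanophenyl member that group is a benzene ring with a cyano group at the meta position; in the formyl member it is an aldehyde group. Either way it sits directly on C4, a reacting atom that keeps its three neighbours while two of its bonds change order, and next to C1 and C8, the carbons that gain and lose a bond to a heteroatom. Each product is a sulfenate ester: S5 keeps its methyl group, O6 links S5 to C1, and C8 is the terminal methylene of the new double bond to C4.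

The level B3LYP-D3(BJ)/def2-SVP and the gas phase apply to every barrier here; one set of geometries, from B3LYP-D3(BJ)/def2-SVP, serves both kinds of energy, and the harmonic frequencies come from there too; the zero of both barriers is the reactant at its lowest located minimum; gaps of 1.0 kcal/mol or less are left uncalled; the free energies are for 298.15 K, each molecule taken as an ideal gas at 1 atm.

The barriers in electronic energy are 11.8 kcal/mol for the 3-cyanophenyl member and 13.2 kcal/mol for the formyl member, a gap of 1.4 kcal/mol with the 3-cyanophenyl member as the lower.

In free energy, the 3-cyanophenyl member has a barrier of 11.7 kcal/mol and the formyl member one of 12.9 kcal/mol, a gap of 1.2 kcal/mol with the 3-cyanophenyl member as the lower.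

The 3-cyanophenyl member's barrier moves by -0.1 kcal/mol from electronic energy to free energy, the formyl member's by -0.3 kcal/mol; the gap between the two, counted as the formyl member's barrier less the 3-cyanophenyl member's, changes from +1.4 kcal/mol to +1.2 kcal/mol, by 0.2 kcal/mol.

Over 155 counted pairs, made of 130 reactions of this class, the same change of the kind of energy moves a barrier by 0.3 kcal/mol in the median and a pair's gap by 0.4 kcal/mol, sizes without sign; eight of ten gaps move by 1.0 kcal/mol or less; taken over the 99 pairs whose gap is called in electronic energy: the same order in free energy in 86, the other order in none, too close to call in 13; this pair is among those counted.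

Turning to a further pair of the class, what the gap is in electronic energy serves as the estimate in free energy, and eight of ten stay within 1.0 kcal/mol of that; a barrier by itself moves by 0.3 kcal/mol in the median, no further than a gap (0.4 kcal/mol); these numbers are on the change of the kind of energy alone, not on how true the harmonic treatment is.

For this pair the gap's move is 0.2 kcal/mol: within the 1.0 kcal/mol that covers eight cases of ten; the pair's order holds: the 3-cyanophenyl member has the lower barrier in electronic energy and in free energy.

How often such an estimate holds was counted on some computed cases of the class; for further cases it may hold less often.

Oxidised sulfur needs a larger basis than def2-SVP. The electronic barriers are better taken from ωB97M-V/def2-TZVP, which on the same geometries gives 24.3 kcal/mol for the 3-cyanophenyl member and 24.2 kcal/mol for the formyl member. By those values the two barriers are too close to rank. In free energy, by the same corrections as above, they become 24.2 kcal/mol for the 3-cyanophenyl member and 23.9 kcal/mol for the formyl member, so there the two barriers are too close to rank.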